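`CC(C)[C@H:5]([CH:4]=[CH2:3])[N+:7](C)(C)[O-:8]>>CC(C)/[CH:5]=[CH:4]/[CH2:3][O:8][N:7](C)C`

`CCC[C@@H:5]([CH:4]=[CH2:3])[N+:7](C)(C)[O-:8]>>CCC/[CH:5]=[CH:4]/[CH2:3][O:8][N:7](C)C`

One class holds both reactions shown: taken from left to right as drawn, either one is a [2,3]-Meisenheimer rearrangement of an allylic amine oxide.

The single change between the two reactions is the group on C5: an isopropyl group in the isopropyl member, a propyl group in the propyl member. The left-hand side of each reaction is an allylic amine oxide. N7 carries a formal positive charge and O8 a formal negative charge. N7 is bonded to O8 and to C5, and C5, a stereocentre, also bears C4, which is joined to C3 by a double bond. The right-hand side of each reaction is an uncharged hydroxylamine ether, in which O8 links N7 to C3. In both members, C3-O8 is the new bond and C5-N7 is lost. C3-C4 drops to a single bond, and C4-C5 rises to a double bond, drawn trans. The varied group stands directly on C5, an atom whose bonds change, on both sides of the reaction. On the left-hand side, that carbon holds the bond to N7. On the right-hand side, it is one end of the double bond to C4, and C3, the carbon bonded to O8, lies two bonds from it.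

Two reaction energies within 1.0 kcal/mol of each other are too close to call; otherwise the more negative one is named as the lower; structures are not part of the comparison: reactants and products are those of B3LYP-D3(BJ)/def2-SVP, and so are the harmonic frequencies; neither the level nor the medium changes: each number is a reaction energy at B3LYP-D3(BJ)/def2-SVP in the gas phase; both reaction energies are defined alike: the difference between the reactant and the product, each at its lowest located minimum, with the left-hand side subtracted; in the free energies the temperature is 298.15 K and each molecule is an ideal gas at 1 atm.

The isopropyl member has a reaction energy of -17.4 kcal/mol in electronic energy, the propyl member one of -16.5 kcal/mol; neither is named as the lower, since 0.9 kcal/mol is too close to call.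

In free energy, -19.9 kcal/mol is computed as the reaction energy of the isopropyl member, -18.3 kcal/mol as that of the propyl member; the difference comes to 1.6 kcal/mol, and the lower value belongs to the isopropyl member.

The difference, the propyl member's reaction energy less the isopropyl member's, is itself a reaction energy: that of a formal exchange, the propyl member's reaction run forwards and the isopropyl member's run backwards.

Between electronic energy and free energy the shifts in reaction energy are -2.5 kcal/mol for the isopropyl member, -1.8 kcal/mol for the propyl member; that takes the difference from +0.9 kcal/mol to +1.6 kcal/mol: a change of 0.7 kcal/mol.

The count for this class covers 128 pairs built from 81 reactions: signs aside, the median is 1.8 kcal/mol for a reaction energy's shift and 0.4 kcal/mol for a difference's change, and 0.8 kcal/mol bounds the change in eight pairs out of ten; a lower member is named in electronic energy in 81 pairs; in free energy that member stays lower in 70, gives way in none, and the call is too close in 11; the pairs counted for the class include this pair.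

If a further pair from the class is to be judged, take the difference as it stands in electronic energy and use that value in free energy: eight pairs out of ten stay within 0.8 kcal/mol; the ranking is kept in 70 of 81 ranked pairs; one reaction energy alone shifts by 1.8 kcal/mol in the median, at least double the 0.4 kcal/mol of a difference; whether the harmonic treatment is right in itself, these counts do not say.

The rule, applied to this pair, misses by 0.7 kcal/mol, within the 0.8 kcal/mol allowed; the call is too close in electronic energy; in free energy the lower reaction energy belongs to the isopropyl member.

How often such an estimate holds was counted on some computed cases of the class; for further cases it may hold less often.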